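`[CH3:9][CH:2]=[CH2:7].CC(O)[CH:3]=[CH2:5]`

I start with the ring of six reacting atoms at the saddle point: H9, C9, C2, C7, C5, C3. I trace it from the drawn structures. Propene is `[CH3:9][CH:2]=[CH2:7]`. Its methyl carbon C9 carries H9, and C2 is doubly bonded to C7. The other molecule is `CC(O)[CH:3]=[CH2:5]`. Its alkene is C3 and C5, and C3 bears the carbon with the hydroxyl and methyl groups.

Now the bond changes. C5-C7 forms. C3-H9 forms. C9-H9 breaks. Inside propene, C2-C7 drops to a single bond and C9-C2 rises to a double bond. In the alcohol, C3-C5 drops to a single bond. I check this against the product `CC(O)[CH2:3][CH2:5][CH2:7][CH:2]=[CH2:9]`. The chain runs C3, C5, C7, C2, C9, with the new alkene at the C9 end. The former H9 now sits on C3. The hydroxyl group is untouched. Good, the bookkeeping closes.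

Next question: how high is the saddle point above the two free molecules? I fix the convention: barriers are counted from the separated molecules; unless something else is named they are given in electronic energy, in the gas phase, at B3LYP-D3(BJ)/def2-SVP. At the geometry's own level the climb comes out as a 28.4 kcal/mol barrier in electronic energy above the separated molecules at B3LYP-D3(BJ)/def2-SVP in the gas phase.

What do other levels say as single points on the same optimised structures? I take the nearest name in line. The result there is a 35.4 kcal/mol barrier in electronic energy above the separated molecules at B3LYP/def2-SVP//B3LYP-D3(BJ)/def2-SVP in the gas phase. As a shift, in electronic energy in the gas phase, the change from B3LYP-D3(BJ)/def2-SVP to B3LYP/def2-SVP//B3LYP-D3(BJ)/def2-SVP raises the barrier, counted from the separated molecules, by 7.1 kcal/mol.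

Then the remaining level. Here I find a 34.9 kcal/mol barrier in electronic energy above the separated molecules at M06-2X/def2-TZVP//B3LYP-D3(BJ)/def2-SVP in the gas phase. Set against the starting level, in electronic energy in the gas phase, the change from B3LYP-D3(BJ)/def2-SVP to M06-2X/def2-TZVP//B3LYP-D3(BJ)/def2-SVP raises the barrier, counted from the separated molecules, by 6.5 kcal/mol.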